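The triple bond of `CC(C)(c1cccc(Cl)c1)[C:3]#[CH:8]` has two quite separate ends: C8 holds one hydrogen, and C3 is joined to a carbon that bears two methyl groups and an aryl ring. That ring carries a chlorine of its own, meta to the point where the ring is attached. The partner is boron trichloride, `Cl[B:1](Cl)[Cl:7]`, in which B1 holds three chlorines, one of them labelled Cl7. The product side is one molecule, `CC(C)(c1cccc(Cl)c1)/[C:3](=[CH:8]/[B:1](Cl)Cl)[Cl:7]`. The step drawn here, read from left to right, is a haloboration of an alkyne, boron and the halogen adding to one side over four centres.

Reading the two sides against each other, two bonds are new in the product: C8-B1 and C3-Cl7. One bond is gone, and that is B1-Cl7. Cl7 passes from B1 to C3, and the two partners end up as a single molecule. The triple bond of the alkyne appears as a carbon-carbon double bond on the product side. C3 and C8 each have two neighbours in the alkyne and three in the product. At C8 the neighbours are now C3, the hydrogen and B1; at C3 they are C8, Cl7 and the carbon with the two methyl groups and the aryl ring. B1 has C8 and two chlorines around it. Across the new double bond, as drawn, B1 and Cl7 stand on one side, and the hydrogen on C8 and the carbon with the two methyl groups stand on the other.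

Both levels are run on one set of geometries, from B3LYP-D3(BJ)/def2-SVP; each reaction energy is taken between the separate, relaxed molecules of the two sides; the comparison is of electronic energies in the gas phase. This step's reaction energy reads -15.3 kcal/mol at B3LYP/def2-SVP and -23.8 kcal/mol at B3LYP-D3(BJ)/def2-SVP; that is a shift of -8.5 kcal/mol. For this class (87 counted steps), shifts run from -11.0 kcal/mol to -5.2 kcal/mol in eight cases of ten, with a median of -7.5 kcal/mol; among those counted, this step lies inside that span. With a further step of this class in hand, take 7.5 kcal/mol off the value at B3LYP/def2-SVP, and the result estimates that step's reaction energy at B3LYP-D3(BJ)/def2-SVP, give or take 3.5 kcal/mol (how far that span reaches from its median); the margin is on the shift between the two levels alone, not on how accurate either level is. This step by the rule: -15.3 kcal/mol less 7.5 kcal/mol comes to -22.8 kcal/mol, against -23.8 kcal/mol at B3LYP-D3(BJ)/def2-SVP, a gap of 1.0 kcal/mol, inside the margin; without the median shift the two values lie 8.5 kcal/mol apart.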